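Question: for the step `C[N:4]=[N+:6]=[N-:7].Fc1cc(F)cc([C:1]#[CH:8])c1>>C[n:4]1[n:6][n:7][cH:8][c:1]1-c1cc(F)cc(F)c1`, how high is the barrier, how long are the two forming bonds at the transition state, and what does that transition state look like?

The forecaster could see the structures, the bonds that change, the level and the medium; the calculation's numbers stayed hidden from it. The step drawn here, read from left to right, is a 1,3-dipolar cycloaddition of an azide to an alkyne. Partner A is `C[N:4]=[N+:6]=[N-:7]`, which bears N4, N6 and N7, and partner B is `[CH:8]#[C:1]c1cc(F)cc(F)c1`, which bears C1 and C8. N4 carries the methyl group, N6 stands in the middle of the chain, and N7 is its terminal atom. C1 carries the difluorophenyl ring, and C8 is the terminal alkyne carbon with its hydrogen. N4-C1 and N7-C8 are the two bonds that form. In the product the methyl group and the aryl ring stand on adjacent atoms of a five-membered ring.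

The forecaster reasoned that two closed-shell molecules would lose their pi systems and would have to distort before bonding. The forecaster judged that methyl and aryl on neighbouring ring atoms would push the barrier up as well. For the lengths, the forecaster mistook N7 for the more nucleophilic end of the dipole, which in an azide is the substituted nitrogen, here N4; it thought C8 the less hindered, more electrophilic alkyne carbon, and it expected N7-C8 to be the shorter distance. The forecaster reasoned that N4-C1 would stay longer because methyl and aryl would meet at that bond. The forecaster argued that the step would be strongly exothermic yet would need bending of both partners before bonding, and it concluded that the transition state would be central.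

The calculation locates a saddle point with a single imaginary frequency of 434i cm-1, and the path has a single stage. Energies come next: barriers are counted from the separated molecules; unless something else is named they are given in electronic energy, in the gas phase, at B3LYP-D3(BJ)/def2-TZVP//B3LYP-D3(BJ)/def2-SVP. Across the whole step, the calculation arrives at a reaction energy in electronic energy between the separate, relaxed molecules of the two sides at B3LYP-D3(BJ)/def2-TZVP//B3LYP-D3(BJ)/def2-SVP in the gas phase that comes to -66.3 kcal/mol. The medium is the next thing to test. Going from the gas phase to the SMD (solvation model based on density) continuum model of acetonitrile at B3LYP-D3(BJ)/def2-SVP, in electronic energy, raises the barrier, counted from the separated molecules, by 1.2 kcal/mol. Going from the gas phase to the SMD (solvation model based on density) continuum model of toluene at B3LYP-D3(BJ)/def2-SVP, in electronic energy, moves the barrier, counted from the separated molecules, by 0.1 kcal/mol, which counts as about the same. The height of the barrier itself remains. On the geometries optimised at B3LYP-D3(BJ)/def2-SVP, the saddle point's and those of the minima on both sides, the barrier in electronic energy above the separated molecules in the gas phase comes to 13.1 kcal/mol at B3LYP-D3(BJ)/def2-SVP, 21.1 kcal/mol at M06-2X/def2-TZVP, 15.8 kcal/mol at PBE0-D3(BJ)/def2-TZVP, 16.7 kcal/mol at ωB97X-D/def2-SVP and 16.8 kcal/mol at B3LYP-D3(BJ)/def2-TZVP. The blind forecast of 27.0 kcal/mol for the barrier in electronic energy above the separated molecules at B3LYP-D3(BJ)/def2-TZVP//B3LYP-D3(BJ)/def2-SVP in the gas phase was 10.2 kcal/mol too high.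

Now the two forming bonds. The optimised saddle point has an N4-C1 distance of 2.24 Å at the transition state. The forecast of 2.30 Å for N4-C1 was 0.06 Å too long, which counts as a hit. At the other forming bond, the structure shows an N7-C8 distance of 2.12 Å. The forecast of 2.18 Å for N7-C8 was 0.06 Å too long, which counts as a hit. For scale, the path closes with an N4-C1 distance of 1.37 Å at the product end of the path and an N7-C8 distance of 1.36 Å.

How far have the bonds come at the saddle point? Here charges are IAO charges and bond orders are Wiberg bond orders in the IAO basis, at B3LYP-D3(BJ)/def2-SVP. The two new contacts carry a bond order of 0.25 for N4-C1 at the transition state and a bond order of 0.33 for N7-C8. Within the partners, the saddle point has a bond order of 2.10 for N6-N7 and a bond order of 2.49 for C1-C8. In terms of progress, N4-C1 has made 20% of its change in bond order, and N7-C8 has made 24% of its change in bond order. Over the pair, the two forming bonds have made 22% of their change in bond order on average, with a synchronicity of 0.92 at the transition state. N7-C8 and N4-C1 are about equally far along at the transition state. The motion at the saddle point gives another measure: of the stretching of the two forming bonds in the imaginary mode, N4-C1 makes up 35%, and of the stretching of the two forming bonds in the imaginary mode, N7-C8 makes up 65%.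

The remaining question is the look of the transition state. The blind forecast that the transition state would be central does not hold: the transition state is early.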